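Notes to self on a fragmentation step. The forecaster thought at once that a two-atom unit would be pushed out of the chain. The reactant is `[H]/N=[C:1](\NN)[CH2:4][NH:6][CH:2]=O`. As drawn, C1 bears the imino and hydrazinyl groups and is bonded to the methylene carbon C4. C4 is bonded to N6, and N6 carries the formyl carbon C2. The products are `[NH:6]=[CH2:4]` and `[H]/N=[C:1](\NN)[CH:2]=O`. Between reactant and products C4-C1 breaks and N6-C2 breaks, while C1-C2 forms. C4-N6 rises to a double bond. The reacting atoms C1, C4, N6 and C2 form a ring of four atoms at the transition state.

Now the forecast, from the structures alone. The forecaster reasoned that a four-centre exchange of this kind would be electronically unfavourable, so it expected the barrier to be very high. It argued that the amide stabilisation of N6-C2 would be given up. It thought that C4-C1 would be costly to break as an ordinary strong single bond between carbons. As partial compensation, the forecaster pictured the formyl carbon as an acyl unit handed from N6 to C1. It thought the pi system at C1 could accept some bonding. The substituents on C1 were expected to help with any charge there.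

For the geometry, the forecaster expected C4-C1 to be strongly stretched at the transition state. It reasoned that N6-C2 should be stretched to a lesser degree, because the formyl group would stay tied to nitrogen while it swings towards C1. With both breaking bonds expected to be stretched, the forecaster judged that the transition state would be late.

Bond orders (Wiberg, IAO basis) and IAO charges are ours, at B3LYP-D3(BJ)/def2-SVP on the geometries of the RGD1 data set. The saddle point and the energies are that set's own: electronic energies at B3LYP-D3/TZVP in the gas phase, each side as the set optimised it, each molecule on its own. The set assigned the saddle point to this reaction with a trained classifier, and it reports no path followed from it at a DFT level.

I take the geometry of the four-atom ring before any energy. For the carbon-carbon bond that breaks, the optimised saddle point has C4-C1 at 2.23 Å at the transition state. On this distance, the forecast of 2.20 Å for C4-C1 is 0.03 Å shorter than the calculated value and counts as a hit. The amide bond comes next, and the same structure shows N6-C2 at 1.62 Å. The forecast of 1.75 Å for N6-C2 is 0.13 Å longer than the calculated value and counts as a hit. The new bond completes the ring, with C1-C2 at 1.93 Å.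

The bond orders describe the same picture in another currency. Computed for the two breaking bonds are a C4-C1 bond order of 0.25 and an N6-C2 bond order of 0.70. The forming bond has a C1-C2 bond order of 0.49, and the bond inside the leaving fragment has a C4-N6 bond order of 1.39.

How far has each bond come, as a share of its own change between reactant and products? For the breaking bonds, C4-C1 stands at 74% of its change in bond order, and N6-C2 stands at 43% of its change in bond order. For the forming bond, C1-C2 stands at 50% of its change in bond order. Worth writing down for later: C4-C1 is further along than C1-C2 at the transition state, and at the transition state, N6-C2 is less advanced than C4-C1. As an overall figure, the three forming and breaking bonds have made 56% of their change in bond order on average at the transition state. Where the saddle point sits between the two sides: the blind forecast that the transition state would be late does not hold: the transition state is central.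

Energies close these notes. The balance between reactant and the two products is a 39.5 kcal/mol reaction energy. For the back reaction the data set has a reverse barrier of 59.8 kcal/mol above the separate products. In the forward direction the calculation gives a 99.3 kcal/mol barrier above the reactant. Against that number, the blind forecast of 95.0 kcal/mol for the barrier lies 4.3 kcal/mol under the calculated value.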